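What becomes of the atoms in `C[C:8]1=[CH:5][C@H:1](C)[C:6](=[O:2])[CH2:9]1>>C[C:8](/[CH:5]=[CH:1]/C)=[CH2:9].[C-:6]#[O+:2]` once C1-C6 and C9-C6 are broken? The step drawn here, read from left to right, is a cheletropic loss of carbon monoxide from a cyclic ketone to a diene. The reactant `C[C:8]1=[CH:5][C@H:1](C)[C:6](=[O:2])[CH2:9]1` is a five-membered cyclic ketone with one double bond in its ring. Its carbonyl carbon C6, doubly bonded to O2, has two ring neighbours: C1, a stereocentre carrying a methyl group and a hydrogen, and C9, a methylene carbon. C9 is bonded to C8, which carries a methyl group and a double bond to C5; C5 bears one hydrogen and is bonded to C1. No bond joins two atoms that were apart in the reactant. In the open-chain diene `[CH2:9]=[C:8](C)/[CH:5]=[CH:1]/C`, C1-C5 rises to a double bond, drawn trans, C8-C9 rises to a double bond, and C5-C8 drops to a single bond. The stereocentre at C1 is gone. The second product, carbon monoxide `[C-:6]#[O+:2]`, consists of C6 and O2 alone, joined by a triple bond, with a formal negative charge on C6 and a formal positive charge on O2. One set of geometries, optimised at B3LYP-D3(BJ)/def2-SVP, serves both levels; electronic energies in the gas phase are used throughout; a reaction energy is the difference between the separate, relaxed molecules of the two sides. From B3LYP-D3(BJ)/def2-SVP to ωB97M-V/def2-TZVP this step's reaction energy goes from 28.1 kcal/mol to 23.7 kcal/mol, a shift of -4.4 kcal/mol. Among the 454 steps counted for this class, the median shift is -4.6 kcal/mol and eight of ten fall between -6.5 kcal/mol and -3.4 kcal/mol; this step is among those counted and lies inside that span. For a further step in this class, its reaction energy at B3LYP-D3(BJ)/def2-SVP less 4.6 kcal/mol stands for the one at ωB97M-V/def2-TZVP, with a margin of 1.9 kcal/mol (how far the span above reaches from its median); the margin is on the shift between the two levels alone, not on how accurate either level is. On this step: 28.1 kcal/mol less 4.6 kcal/mol gives 23.5 kcal/mol; at ωB97M-V/def2-TZVP the calculation gives 23.7 kcal/mol; 0.2 kcal/mol apart, inside the margin.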